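`C[C@:8]12[CH:11]=[CH:6][C@H:7]([O:9][C:4]1=O)[CH:2]=[C:3]2c1cccs1`

C8-C4 and C7-O9 are the bonds at stake in `C[C@:8]12[CH:11]=[CH:6][C@H:7]([O:9][C:4]1=O)[CH:2]=[C:3]2c1cccs1>>C[c:8]1[cH:11][cH:6][cH:7][cH:2][c:3]1-c1cccs1.O=[C:4]=[O:9]`: both have to break. They hold the bridge of C4 and O9 that spans the ring between C8 and C7. C8 also carries the methyl group, C7 one hydrogen, and C4 a second oxygen. In the same step O9-C4 rises to a double bond, and the bridge leaves as carbon dioxide, `O=C=O`. What remains is a ring of six carbons. It is `C[c:8]1[cH:11][cH:6][cH:7][cH:2][c:3]1-c1cccs1`, a benzene ring with the methyl group on C8 and the 2-thienyl group on C3.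

The change is one group. In `C[C@:8]12[CH:11]=[CH:6][C@H:7]([CH:2]=[C:3]1C(F)(F)F)[O:9][C:4]2=O` a trifluoromethyl group stands on C3 in place of the 2-thienyl group, and the rest of the drawing stays. C3 itself loses no bond as drawn. It is bonded to C8, an atom that does lose one. C7, which loses the other bond, is reached from C3 through C2. Does the swap at C3 touch the barrier? Does it touch C8-C4 at the transition state, or C7-O9, or neither? Does it touch the energy at which the step ends?

The barrier comes up for answer here. For that climb, energies are given in electronic energy at ωB97M-V/def2-TZVP//B3LYP-D3(BJ)/def2-SVP in the gas phase, unless something else is named, and a barrier is counted from the reactant at its lowest located minimum. Going from the trifluoromethyl member to the 2-thienyl member lowers the barrier in electronic energy above the reactant at its lowest located minimum at ωB97M-V/def2-TZVP//B3LYP-D3(BJ)/def2-SVP in the gas phase by 1.2 kcal/mol, from 20.1 kcal/mol to 18.9 kcal/mol.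

The transition states come next, one member at a time. Here charges are IAO charges and bond orders are Wiberg bond orders in the IAO basis, at B3LYP-D3(BJ)/def2-SVP. The group stands beside C8. The bond to open with is C8-C4, set against C7-O9. How do the two stand with the trifluoromethyl group on C3? At the transition state of the trifluoromethyl member, C7-O9 is further along than C8-C4. And how do they stand with the 2-thienyl group on C3? At the transition state of the 2-thienyl member, C8-C4 is less advanced than C7-O9.

Now the two structures go side by side: the two breaking bonds, and the charges on C8, C7, O9 and C4, the atoms that lose them. Do these lengths and charges move with the group? The two members are about the same in the C8-C4 distance, the C7-O9 distance, the charge on C8, the charge on C7, the charge on O9 and the charge on C4, all at the transition state.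

Where on the path do these saddle points stand? The transition state is early in both members.

Where does the step end for each member, with carbon dioxide and the benzene ring apart? The reaction energy in electronic energy between the separate, relaxed molecules of the two sides at ωB97M-V/def2-TZVP//B3LYP-D3(BJ)/def2-SVP in the gas phase for the 2-thienyl member, -43.3 kcal/mol, is higher than that for the trifluoromethyl member, -44.8 kcal/mol.

And the two barriers at the level that produced the geometries? The barrier in electronic energy above the reactant at its lowest located minimum at B3LYP-D3(BJ)/def2-SVP in the gas phase for the 2-thienyl member, 13.8 kcal/mol, is lower than that for the trifluoromethyl member, 14.9 kcal/mol.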